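On one side a nitrile sulfide, on the other chloroacetylene: `COC(=O)Oc1cccc([C:6]#[N+:4][S-:9])c1.Cl[C:5]#[CH:2]>>COC(=O)Oc1cccc(-[c:6]2[n:4][s:9][c:5](Cl)[cH:2]2)c1`. Start with what sits on the reacting atoms. C6 carries a benzene ring, and that ring bears a methyl carbonate group one ring carbon away from the carbon attached to C6, a meta relationship. The carbonate stands on no bond that changes here. N4 has C6 and S9 as its two neighbours. S9 is terminal, bonded to N4 alone. Formal charges as drawn: plus on N4, minus on S9. On the alkyne, C5 carries chlorine, C2 carries hydrogen, and the two carbons are joined by a triple bond.

Now the product. It has a five-membered ring made of C6, N4, S9, C5 and C2, and it has no formal charges left. Count the new connections: C6 has to reach C2, and S9 has to reach C5. So C6-C2 forms and S9-C5 forms, and these are the two new bonds. The alkyne has two different ends, so two orientations can be drawn; this one puts chlorine on the ring carbon bonded to sulfur, and hydrogen on the ring carbon bonded to C6. Neither C6-N4 nor C2-C5 stays a triple bond: in the product each is a bond inside the ring. Hydrogen stays on C2 and chlorine stays on C5. Nothing leaves: every atom of both reactants ends up in the product. Two molecules go in and one comes out.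

How high is the barrier of this step?

Each number in a solvent rests on single points at the gas-phase geometries, in electronic energy at B3LYP-D3(BJ)/def2-SVP, and is set against the gas phase; the barrier is counted from the complex of the two partners; up to 0.5 kcal/mol counts as about the same. For this step the calculation finds a barrier of 15.5 kcal/mol in the gas phase. With the conductor-like model, acetonitrile raises the barrier by 1.4 kcal/mol; toluene raises it by 0.7 kcal/mol. With SMD, acetonitrile raises the barrier by 1.1 kcal/mol; toluene raises it by 0.6 kcal/mol. The conductor-like model and SMD lie within 0.5 kcal/mol of each other in the barrier, for each solvent. The charges are IAO charges. The labelled atoms are C6, N4 and S9 of the nitrile sulfide and C5 and C2 of the alkyne; at them C6-C2 and S9-C5 form, while C6-N4 and C2-C5 go down in bond order. Signs aside, the labelled atoms bear about as much charge at the transition state as at the reactant end of the path. Of every 100 steps computed alike whose labelled atoms bear about as much charge, signs aside, at the transition state, acetonitrile in the conductor-like model lowers the barrier in 46, leaves it about the same in 36 and raises it in 18: this step is one of the 18 with the higher barrier; in SMD acetonitrile raises this step's barrier.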